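The forecaster's first thought on seeing the structures concerned how poorly the two molecules of this step would pair: `COC(=O)[N:9]=[N+:1]=[N-:7].O=C(C(F)(F)F)[C:5]1=[CH:4]CCC1>>COC(=O)[N:9]1[N:1]=[N:7][C@@:5]2(C(=O)C(F)(F)F)CCC[C@@H:4]12`. As drawn, from left to right, this step is a 1,3-dipolar cycloaddition of an azide to an alkene. Partner A is `COC(=O)[N:9]=[N+:1]=[N-:7]`, which bears N1, N7 and N9, and partner B is `O=C([C:5]1=[CH:4]CCC1)C(F)(F)F`, which bears C4 and C5. In the drawing, N9 carries the methoxycarbonyl group, C5 carries the trifluoroacetyl group, and C4 carries one hydrogen; C4 and C5 both belong to the five-membered carbon ring. Two bonds must form, N9-C4 and N7-C5, and they close a second five-membered ring that holds N9, N1, N7, C5 and C4.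

The forecaster reasoned that the trifluoroacetyl group would drain the alkene and lower its frontier orbitals. It reasoned that the ester group on the azide would drain the dipole in the same direction. Neither partner should then be the clearly nucleophilic one, and the orbital matching should be weak. The forecaster expected a further penalty in the approach of N7 to the fully substituted C5. Joining two molecules into one should also add an entropic cost to the free energy barrier. Each of these points was expected to push the barrier upward.

The forecaster expected the two new bonds to differ at the transition state. N9 should be the more nucleophilic nitrogen, and C4 should be open to it with only a hydrogen on that carbon. The acyl group on C5 should hold N7 back, so N7-C5 should be the longer of the two distances. The forecaster judged that the ring double bond would be only partly stretched at that point. It concluded that the transition state would be central, midway along the path.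

The calculation locates a saddle point with a single imaginary frequency of 350i cm-1, and the path runs in one stage. At that point the reacting atoms form a ring of five atoms, and the structure is s-trans: the carbonyl group on C5 has its oxygen on the side of its bond to C5 away from the double bond C4-C5. The imaginary mode moves both pairs of atoms. N9-C4 makes up 44% of the stretching of the two forming bonds in the imaginary mode, and N7-C5 makes up 56% of the stretching of the two forming bonds in the imaginary mode.

The optimised structure has an N9-C4 distance of 2.05 Å at the transition state. The forecast of 2.10 Å for N9-C4 came out 0.05 Å too long, which counts as a hit. The remaining new bond shows an N7-C5 distance of 2.30 Å. The forecast of 2.30 Å for N7-C5 came out exactly right, which counts as a hit. The product closes the ring with an N9-C4 distance of 1.47 Å at the product end of the path and an N7-C5 distance of 1.51 Å.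

Bonding itself comes next. Bond orders are Wiberg bond orders in the IAO basis and charges are IAO charges, at B3LYP-D3(BJ)/def2-SVP. The saddle point carries an N9-C4 bond order of 0.36 at the transition state and an N7-C5 bond order of 0.27. Within the azide chain it has an N9-N1 bond order of 1.34 and an N1-N7 bond order of 2.20, and the bond between the alkene carbons has a C4-C5 bond order of 1.41. How far have the two new bonds come? N9-C4 stands at 38% of its change in bond order, and N7-C5 stands at 29% of its change in bond order. On average the two forming bonds stand at 33% of their change in bond order. The blind forecast that the transition state would be central does not hold: this is an early transition state.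

The frontier orbitals of the two partners are the next question. The gap from the HOMO of partner A to the LUMO of partner B at B3LYP-D3(BJ)/def2-SVP, 5.9 eV, and the gap from the HOMO of partner B to the LUMO of partner A at B3LYP-D3(BJ)/def2-SVP, 6.0 eV, are about the same.

For the energies, here the level is ωB97M-V/def2-TZVP//B3LYP-D3(BJ)/def2-SVP in the gas phase, energies are told in free energy (harmonic, 1 M) and a barrier is measured from the separated molecules, save where something else is named. The electronic energy of the saddle point splits into what it costs to reshape each partner and what the reshaped partners gain from each other. The 21.9 kcal/mol of electronic energy to distort partner A, the 6.8 kcal/mol of electronic energy to distort partner B and the electronic interaction energy of -19.1 kcal/mol between them add up to the barrier of 9.6 kcal/mol in electronic energy above the separated molecules at B3LYP-D3(BJ)/def2-SVP in the gas phase. Between the two ends of the step stands a reaction energy of -13.6 kcal/mol between the separate, relaxed molecules of the two sides, in free energy (harmonic, 1 M) at ωB97M-V/def2-TZVP//B3LYP-D3(BJ)/def2-SVP in the gas phase. The step in free energy then faces a barrier that comes to 28.5 kcal/mol above the separated molecules, in free energy (harmonic, 1 M) at ωB97M-V/def2-TZVP//B3LYP-D3(BJ)/def2-SVP in the gas phase. The blind forecast of 34.0 kcal/mol for the barrier in free energy (harmonic, 1 M) above the separated molecules at ωB97M-V/def2-TZVP//B3LYP-D3(BJ)/def2-SVP in the gas phase came out 5.5 kcal/mol too high.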